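`CC(=O)OC[C:4](=[CH2:6])[CH-:1][N+:9](C)=[CH2:5]`

The bonds to be made and broken here, among them C5-C6 and N9-C5, are read from `CC(=O)OC[C:4](=[CH2:6])[CH-:1][N+:9](C)=[CH2:5]>>CC(=O)OC[C:4]1=[CH:1][N:9](C)[CH2:5][CH2:6]1`. As drawn, from left to right, this step is a 1,5-electrocyclisation of a C-vinyl azomethine ylide. The molecule on the left is neutral overall and carries two formal charges: N9 bears the positive charge and C1 the negative one. N9 holds a methyl group, is double-bonded to the methylene end C5, and is singly bonded to C1. C1 carries one hydrogen and is singly bonded to C4. C4 is double-bonded to the second methylene end, C6, and bears a methylene group that links it through oxygen to an acetyl group, as an acetate ester. The molecule on the right, `CC(=O)OC[C:4]1=[CH:1][N:9](C)[CH2:5][CH2:6]1`, carries no formal charge and is built on a five-membered ring with one nitrogen. The new bond is C5-C6, which joins the two methylene ends. N9-C5 drops to a single bond, and N9 ends up neutral, bonded to three carbons. C4-C6 also drops to a single bond. C1-C4 rises to a double bond, which stands in the ring between the carbon bearing the ester side chain and the carbon bonded to N9. No atom leaves its partner: two double bonds are gone, and each of their atom pairs stays joined by a single bond. Both levels are run on one set of geometries, from B3LYP-D3(BJ)/def2-SVP; each reaction energy is taken between the reactant and the product, each at its lowest located minimum; all energies are electronic energies in the gas phase. This step's reaction energy reads -39.1 kcal/mol at B3LYP-D3(BJ)/def2-SVP and -44.9 kcal/mol at ωB97M-V/def2-TZVP: a shift of -5.8 kcal/mol. In this class, with 124 steps counted, shifts run from -8.1 kcal/mol to -3.9 kcal/mol in eight cases of ten, with a median of -6.4 kcal/mol; among those counted, this step lies inside that span. Given a further step of the class, the class's rule gives that step's reaction energy at ωB97M-V/def2-TZVP as the one at B3LYP-D3(BJ)/def2-SVP less 6.4 kcal/mol, with a margin of 2.5 kcal/mol (how far that span reaches from its median); it is the shift's spread that the margin measures: how near either level comes to the true value is another matter. Worked on this step, -39.1 kcal/mol less 6.4 kcal/mol makes -45.5 kcal/mol; at ωB97M-V/def2-TZVP the calculation gives -44.9 kcal/mol; the two values lie 0.6 kcal/mol apart, inside the margin.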